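The forecaster saw the two drawn structures, `C/[CH:1]=[C:8](/C)[C:2](C)(C)[CH:7]=O` and `CC(C)=C(C)[C@H](C)C=O`, the list of bonds that change, and the name of the method. No energy, no length and no bond order of the calculation was at hand.

What do the structures say by themselves? In the reactant the formyl carbon C7 is attached to C2, a carbon that also carries two methyl groups and is joined to C8. C8 bears a methyl group and is doubly bonded to C1, which carries one methyl group and one hydrogen. In the product C7 is attached to C1. Hence C2-C7 breaks and C7-C1 forms. C8-C1 drops to a single bond, and C2-C8 rises to a double bond. With C7 bridging C1 and C2 across C8, the reacting atoms form a ring of four atoms at the transition state.

How high should the climb be? The forecaster reasoned that a migration of carbon across a three-carbon unit is orbitally disfavoured. It thought that the carbonyl pi system of C7 could help to keep partial bonds to both ends. Even so, the forecaster expected two stretched partial bonds and a distorted allyl fragment, so the barrier was expected to be high.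

How long should the two partial bonds be, and where should the saddle point lie? The forecaster expected the product to be somewhat the more stable side, since it would carry the more substituted double bond. It reasoned that the forming and the breaking bond are of the same type, so the transition state should be central. The forecaster guessed that both partial bonds would be long, with C2-C7 the shorter of the two.

Now the geometry. At the start the optimised structure has C2-C7 at 1.53 Å at the reactant end of the path. The saddle point then shows C2-C7 at 1.99 Å at the transition state. On this breaking bond, the forecast of 2.12 Å for C2-C7 is 0.13 Å longer than the calculated value and counts as a hit.

The new bond comes next. The saddle point has C7-C1 at 2.00 Å, and the path ends with C7-C1 at 1.52 Å at the product end of the path. The blind forecast of 2.22 Å for C7-C1 at the transition state is 0.22 Å longer than the calculated value.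

How far have the bonds come at that point? A word on the quantities: the bond orders are of Wiberg's kind, in the IAO basis and the charges are IAO charges. In these terms C7-C1 stands at 44% of its change in bond order at the transition state, and C2-C7 stands at 56% of its change in bond order. For the pair, the two forming and breaking bonds have made 50% of their change in bond order on average. As to the place of the saddle point on the path, the blind forecast that the transition state would be central holds: the transition state is central.

What remains is the height. The convention: unless something else is named, an energy here is an electronic energy at B3LYP-D3(BJ)/def2-SVP in the gas phase, and a barrier is counted from the minimum at the reactant end of the path. The calculation finds a 47.9 kcal/mol barrier in electronic energy above the minimum at the reactant end of the path at B3LYP-D3(BJ)/def2-SVP in the gas phase. Against this number, the blind forecast of 41.0 kcal/mol for the barrier in electronic energy above the minimum at the reactant end of the path at B3LYP-D3(BJ)/def2-SVP in the gas phase lies 6.9 kcal/mol under the calculated value.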